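Question: for `C[Se@:5]([CH2:3][C:1](F)=[CH2:4])=[O:2]>>C[Se:5][O:2][CH2:4][C:1](F)=[CH2:3]`, how high is the barrier, how long are C4-O2 and C3-Se5 at the transition state, and how does that transition state look?

The forecaster reasoned from the structures that the carbon-selenium bond C3-Se5 should be long and weak. The reactant has selenium bonded to a methyl group, to the oxygen O2 by a double bond and to C3 of the chain, where C1 bears the fluorine and is double-bonded to the end carbon C4. The product has O2 between selenium and C4, and its double bond joins C1 and C3. So C3-Se5 breaks, C4-O2 forms, C1-C3 rises to a double bond, C4-C1 drops to a single bond, and Se5-O2 drops to a single bond. At the transition state the reacting atoms form a ring of five atoms. As drawn, from left to right, this step is a [2,3]-sigmatropic rearrangement of an allylic sulfoxide or selenoxide (the Mislow-Evans type).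

The forecaster reasoned that the new carbon-oxygen bond should be strong and that selenium should tolerate its lower oxidation state in the product. The forecaster concluded that the step should be clearly exothermic. It expected the small five-membered ring to keep the passage easy. The forecaster thought that the fluorine on C1 should help the attack of oxygen at C4 and should also weaken the stabilization of the allyl unit at the saddle point. It judged that these effects should roughly cancel. The forecaster argued that the weak bond at heavy and polarizable selenium should be stretched beyond its normal length at the saddle point, while C4-O2 should still be long. The forecaster concluded that an exothermic step with a loosely formed ring should pass through an early transition state resembling the reactant.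

Now the calculation. Here the level is ωB97M-V/def2-TZVP//B3LYP-D3(BJ)/def2-SVP in the gas phase, energies are told in electronic energy and a barrier is measured from the reactant at its lowest located minimum, save where something else is named. Across the whole step the calculation gives a reaction energy of -14.2 kcal/mol at ωB97M-V/def2-TZVP//B3LYP-D3(BJ)/def2-SVP in the gas phase, in electronic energy, between the reactant and the product, each at its lowest located minimum. The climb to the saddle point comes to a barrier of 19.3 kcal/mol at ωB97M-V/def2-TZVP//B3LYP-D3(BJ)/def2-SVP in the gas phase, in electronic energy, above the reactant at its lowest located minimum. The blind forecast of 12.0 kcal/mol for the barrier in electronic energy above the reactant at its lowest located minimum at ωB97M-V/def2-TZVP//B3LYP-D3(BJ)/def2-SVP in the gas phase lies 7.3 kcal/mol under the calculated value.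

The geometry comes next. For the breaking bond the optimised structure has a C3-Se5 distance of 2.04 Å at the reactant end of the path and a C3-Se5 distance of 2.54 Å at the transition state. The forecast of 2.35 Å for C3-Se5 is 0.19 Å shorter than the calculated value. For the forming bond the path runs between a C4-O2 distance of 1.42 Å at the product end of the path and a C4-O2 distance of 2.11 Å at the transition state. The forecast of 2.05 Å for C4-O2 is 0.06 Å shorter than the calculated value and counts as a hit.

Charges are IAO charges and bond orders are Wiberg bond orders in the IAO basis, at B3LYP-D3(BJ)/def2-SVP. The saddle point carries a bond order of 0.34 for C4-O2 at the transition state and a bond order of 0.38 for C3-Se5. In the allyl unit stand a bond order of 1.41 for C1-C3 and a bond order of 1.46 for C4-C1. Selenium and oxygen are joined by a bond order of 1.18 for Se5-O2. Selenium carries a charge of 1.09 e on Se5 at the reactant end of the path and a charge of 0.75 e on Se5 at the transition state. The oxygen carries a charge of -0.86 e on O2 at the reactant end of the path and a charge of -0.70 e on O2 at the transition state.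

C4-O2 has covered 33% of the way to its product bond order, and C3-Se5 has covered 50% of the way to its product bond order. The two forming and breaking bonds have made 42% of their change in bond order on average, with a synchronicity of 0.79 at the transition state. Along the path the bonds change in one stage. The blind forecast that the transition state would be early does not hold: the saddle point is central.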